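How high is the barrier for this step, and how far does the number depend on the level of theory?

Begin with the bonds to be made and broken in `CC[B:8](CC)[CH2:5][C:1](C1OCCO1)=[O:2]>>CC[B:8](CC)[O:2][C:1](C1OCCO1)=[CH2:5]`. B8-O2 forms and B8-C5 breaks. C5-C1 rises to a double bond, and C1-O2 drops to a single bond. Boron keeps its two ethyl groups on both sides of the arrow, and the five-membered ring with its two oxygens is drawn alike in reactant and product. The step drawn here, read from left to right, is a 1,3-shift of boron from carbon to oxygen in an alpha-boryl ketone.

So the drawing tells you what has to change, and it leaves the height of the climb open. For a height you need a saddle point between the two minima, and a geometry for each. The saddle point and the minima on both sides were optimised at B3LYP-D3(BJ)/def2-SVP. Every other level here is a single point on those same geometries, so the structures stay put and the energy evaluation is what changes.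

That leaves three questions, and we can take them in turn. What does going from the geometry's own level to each other level do to the barrier? How high is the barrier at each level? And what is the reaction energy at each? Here the level is B3LYP-D3(BJ)/def2-SVP in the gas phase, energies are told in electronic energy and a barrier is measured from the reactant at its lowest located minimum, save where something else is named.

Take the shifts in turn, starting with B3LYP/6-31G(d): in electronic energy in the gas phase, the change from B3LYP-D3(BJ)/def2-SVP to B3LYP/6-31G(d)//B3LYP-D3(BJ)/def2-SVP lowers the barrier, counted from the reactant at its lowest located minimum, by 3.7 kcal/mol. Now the same functional with another basis set: in electronic energy in the gas phase, the change from B3LYP-D3(BJ)/def2-SVP to B3LYP/def2-SVP//B3LYP-D3(BJ)/def2-SVP lowers the barrier, counted from the reactant at its lowest located minimum, by 3.6 kcal/mol. Another functional comes next: in electronic energy in the gas phase, the change from B3LYP-D3(BJ)/def2-SVP to PBE0-D3(BJ)/def2-SVP//B3LYP-D3(BJ)/def2-SVP lowers the barrier, counted from the reactant at its lowest located minimum, by 2.2 kcal/mol. Two levels remain, and they share one basis set. For the first of them, in electronic energy in the gas phase, the change from B3LYP-D3(BJ)/def2-SVP to ωB97M-V/def2-TZVP//B3LYP-D3(BJ)/def2-SVP lowers the barrier, counted from the reactant at its lowest located minimum, by 1.5 kcal/mol. For the second, in electronic energy in the gas phase, the change from B3LYP-D3(BJ)/def2-SVP to ωB97X-D/def2-TZVP//B3LYP-D3(BJ)/def2-SVP moves the barrier, counted from the reactant at its lowest located minimum, by 0.1 kcal/mol: the two values count as about the same.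

Now the barriers themselves, in the same order. As computed, on the geometries optimised at B3LYP-D3(BJ)/def2-SVP, the saddle point's and those of the minima on both sides, the barrier in electronic energy above the reactant at its lowest located minimum in the gas phase comes to 15.7 kcal/mol at B3LYP-D3(BJ)/def2-SVP, 12.0 kcal/mol at B3LYP/6-31G(d), 12.1 kcal/mol at B3LYP/def2-SVP, 13.5 kcal/mol at PBE0-D3(BJ)/def2-SVP, 14.2 kcal/mol at ωB97M-V/def2-TZVP and 15.6 kcal/mol at ωB97X-D/def2-TZVP.

The whole step, from reactant to product, is the remaining question. The calculation gives a reaction energy of -15.9 kcal/mol at B3LYP-D3(BJ)/def2-SVP in the gas phase, in electronic energy, between the reactant and the product, each at its lowest located minimum. Next in the order stands a reaction energy of -19.7 kcal/mol at B3LYP/6-31G(d)//B3LYP-D3(BJ)/def2-SVP in the gas phase, in electronic energy, between the reactant and the product, each at its lowest located minimum. Beside it stands a reaction energy of -20.0 kcal/mol at B3LYP/def2-SVP//B3LYP-D3(BJ)/def2-SVP in the gas phase, in electronic energy, between the reactant and the product, each at its lowest located minimum. Then comes a reaction energy of -13.6 kcal/mol at PBE0-D3(BJ)/def2-SVP//B3LYP-D3(BJ)/def2-SVP in the gas phase, in electronic energy, between the reactant and the product, each at its lowest located minimum. After that we have a reaction energy of -14.9 kcal/mol at ωB97M-V/def2-TZVP//B3LYP-D3(BJ)/def2-SVP in the gas phase, in electronic energy, between the reactant and the product, each at its lowest located minimum. The list closes with a reaction energy of -14.2 kcal/mol at ωB97X-D/def2-TZVP//B3LYP-D3(BJ)/def2-SVP in the gas phase, in electronic energy, between the reactant and the product, each at its lowest located minimum.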